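Which bonds have to be made and broken in `C[BH-:7](C)[O+:6]=[CH:3]CC(F)F>>C[B:7](C)[O:6][CH2:3]CC(F)F`?

The bond H7-C3 has to form, and the bond B7-H7 has to break. As drawn, from left to right, this step is a hydride shift from boron to carbon in the Lewis adduct of a borane and a carbonyl compound. In the reactant, B7 carries two methyl groups, H7 and O6, and it bears the formal negative charge. O6 bears the formal positive charge and is joined to C3 by a double bond. C3 holds one hydrogen and a methylene group, and that methylene is bonded to a terminal carbon with two fluorines and one hydrogen. In the product, C3-O6 drops to a single bond, and both formal charges are gone. C3 now holds two hydrogens, one of them the former H7, and the methylene group. B7 has three neighbours in the product: its two methyl groups and O6.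

One level serves throughout, B3LYP-D3(BJ)/def2-SVP, and the energies are electronic; nothing was optimised in a solvent model: the gas-phase geometries are kept, and the energy in such a model is computed on them as they are; each barrier stands above the reactant at its lowest located minimum. From a conductor-like polarizable continuum model of acetonitrile to the SMD (solvation model based on density) continuum model of acetonitrile this step's barrier goes from 15.9 kcal/mol to 16.6 kcal/mol; that makes a shift of +0.7 kcal/mol. Across the 257 steps counted in this class, the median shift of the barrier is +0.6 kcal/mol; eight of ten lie between +0.3 kcal/mol and +0.8 kcal/mol; this step, itself counted, lies within that span. As for a further step of this class, add 0.6 kcal/mol to the value in the conductor-like model of acetonitrile, and the result estimates that step's barrier in the SMD model of acetonitrile; the margin that goes with the estimate is 0.3 kcal/mol (so far does the span reach from its median); what the margin covers is the shift's spread among the counted steps, not a model's error. This step's barrier by the rule is 15.9 kcal/mol plus 0.6 kcal/mol, which is 16.5 kcal/mol, and the calculation in the SMD model of acetonitrile has 16.6 kcal/mol, so that 0.1 kcal/mol lies between the two, inside the margin; without the 0.6 kcal/mol of the rule the gap is 0.7 kcal/mol.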